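`C[N-:5][N+:8]#[C:1]c1cc(F)cc(F)c1.N#CC[N:3]=[CH2:2]`

The ring in which the bonds change has five atoms, C1, N8, N5, C2 and N3, and the drawn reaction shows how they come together: `C[N-:5][N+:8]#[C:1]c1cc(F)cc(F)c1.N#CC[N:3]=[CH2:2]>>C[N:5]1[N:8]=[C:1](c2cc(F)cc(F)c2)[N:3](CC#N)[CH2:2]1`. As drawn, from left to right, this step is a 1,3-dipolar cycloaddition of a nitrile imine to an imine. Partner A is `C[N-:5][N+:8]#[C:1]c1cc(F)cc(F)c1`, which bears C1, N5 and N8, and partner B is `[CH2:2]=[N:3]CC#N`, which bears C2 and N3. Two bonds form, C1-N3 and N5-C2, and these close the ring. In the same step N3-C2 drops to a single bond, while C1-N8, drawn triple in partner A, is drawn double in the product. The reacting atoms carry different groups: a methyl group stands on N5, a difluorophenyl ring on C1 and a cyanomethyl group on N3, whereas C2 is a methylene end. From the drawing alone, several things stay open. How long are the new bonds at the transition state, and how do the two compare? Which partner gives up electrons, and what does it cost to bend each molecule into shape?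

The saddle point, with a single imaginary frequency of 257i cm-1, has lengths of 2.22 Å for C1-N3 and 2.35 Å for N5-C2 at the transition state. For comparison, the finished ring has C1-N3 at 1.42 Å at the product end of the path and N5-C2 at 1.46 Å. Charges are IAO charges and bond orders are Wiberg bond orders in the IAO basis, at B3LYP-D3(BJ)/def2-SVP. How far has each new bond come on that measure? The structure carries C1-N3 with a bond order of 0.23 at the transition state and N5-C2 with a bond order of 0.23. C1-N3 has made 22% of its change in bond order, and N5-C2 has made 21% of its change in bond order. Has one of the two come further than the other? At the transition state, C1-N3 and N5-C2 are about equally far along, with a synchronicity of 0.99 at the transition state. Among the bonds drawn in the reactants, the same structure holds C1-N8 with a bond order of 2.04 at the transition state, N3-C2 with a bond order of 1.72 and N5-N8 with a bond order of 1.45. Where does this point lie between reactants and product? This is an early transition state, and the path runs in one stage.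

Which partner gives up electrons? Partner A has given up 0.07 e of charge at the transition state, and partner B has taken up 0.07 e of charge at the transition state. Between the frontier orbitals, the gap from the HOMO of partner B to the LUMO of partner A at B3LYP-D3(BJ)/def2-SVP, 5.9 eV, is larger than the gap from the HOMO of partner A to the LUMO of partner B at B3LYP-D3(BJ)/def2-SVP, 5.1 eV.

Now the energies: unless something else is named, barriers are counted from the complex of the two partners and given in electronic energy, in the gas phase, at ωB97M-V/def2-TZVP//B3LYP-D3(BJ)/def2-SVP. What does bending each partner cost? The electronic distortion energy of partner B at B3LYP-D3(BJ)/def2-SVP in the gas phase, 3.7 kcal/mol, is smaller than that of partner A, 11.0 kcal/mol. Opposing that cost stands an electronic interaction energy of -19.7 kcal/mol between the two distorted partners at the transition state at B3LYP-D3(BJ)/def2-SVP in the gas phase. How high is the barrier? The calculation gives a barrier of 6.4 kcal/mol at ωB97M-V/def2-TZVP//B3LYP-D3(BJ)/def2-SVP in the gas phase, in electronic energy, above the complex of the two partners. Where does the step end? The step as a whole carries a -60.3 kcal/mol reaction energy at ωB97M-V/def2-TZVP//B3LYP-D3(BJ)/def2-SVP in the gas phase, in electronic energy, between the minima at the two ends of the path.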